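`C[C:4](=[O:2])[N:9](c1ccncc1)[SiH3:7]`

Start with the neighbours of the reacting atoms. What does N9 carry? Three groups: the carbonyl carbon C4, a silyl group bound through Si7, and a pyridine ring attached at the carbon across from its ring nitrogen. C4 holds a methyl group and a double bond to O2, and Si7 bears three hydrogens besides N9. You can read all of this off the reaction as drawn: `C[C:4](=[O:2])[N:9](c1ccncc1)[SiH3:7]>>C/[C:4]([O:2][SiH3:7])=[N:9]\c1ccncc1`. The step drawn here, read from left to right, is a 1,3-shift of a silyl group from nitrogen to oxygen. Which bonds have to change? Si7-N9 breaks and Si7-O2 forms. What about the bonds between those two ends? N9-C4 rises to a double bond, and C4-O2 drops to a single bond. What is new in the product? A silicon-oxygen bond and a carbon-nitrogen double bond, with O2 now bearing C4 and Si7, and N9 now bearing C4 and the pyridine ring. On geometries from B3LYP-D3(BJ)/def2-SVP throughout: electronic energies in the gas phase, with barriers from the reactant at its lowest located minimum. -0.5 kcal/mol: by so much this step's barrier moves from B3LYP-D3(BJ)/def2-SVP, 11.6 kcal/mol, to B3LYP-D3(BJ)/def2-TZVP, 11.1 kcal/mol. Eight of ten of the 185 steps of its class computed alike show a move between -0.9 kcal/mol and -0.2 kcal/mol, with a median of -0.5 kcal/mol: this step lies inside that span. Take the barrier at B3LYP-D3(BJ)/def2-SVP of a next step computed alike and add the median of its class; the barrier at B3LYP-D3(BJ)/def2-TZVP should lie within 0.4 kcal/mol of that: of the steps counted, eight of ten or more bear that out. With nothing added this step's barriers at B3LYP-D3(BJ)/def2-SVP and at B3LYP-D3(BJ)/def2-TZVP lie 0.5 kcal/mol apart; the class's median added gives a sum of 11.1 kcal/mol, 0.0 kcal/mol away: within the allowance. The 185 steps counted include this step.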